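Which bonds have to be made and broken to get from the left side to the right side of `CS(=O)(=O)[C-:6]([N+:1](C)=[CH2:3])[C:7](C1OCCO1)=[O:5]>>CS(=O)(=O)[C:6]1=[C:7](C2OCCO2)[O:5][CH2:3][N:1]1C`?

The drawing shows no bond broken outright, and the bond to be made is C3-O5, the new bond of the step. The step drawn here, read from left to right, is a ring closure of an acyl azomethine ylide to a 4-oxazoline. In the reactant, C6 bears the formal negative charge and has three partners: the methylsulfonyl group, N1 and C7. N1 bears the formal positive charge, holds a methyl group and is double-bonded to C3, a methylene end. C7 is a carbonyl carbon, double-bonded to O5, and it carries a dioxolane ring through the ring carbon that stands between that ring's two oxygens. The reactant is open at this stretch: the atoms run as a chain C3, N1, C6, C7, O5, and its two ends, C3 and O5, are the atoms that the new bond joins. The product is a neutral five-membered ring with one nitrogen and one oxygen in it. N1-C3 drops to a single bond, C7-O5 drops to a single bond, and C6-C7 rises to a double bond. C3 is now a methylene carbon between N1 and O5, and O5 is a ring oxygen with two single bonds, to C3 and C7. N1 ends with three single bonds, to its methyl group, C3 and C6. Neither formal charge of the reactant remains on the product side.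

Electronic energies in the gas phase are used throughout; the two levels differ in how the energy is computed, not in the structures: the geometries are those of B3LYP-D3(BJ)/def2-SVP; a reaction energy is the difference between the reactant and the product, each at its lowest located minimum. This step's reaction energy reads -14.1 kcal/mol at M06-2X/def2-TZVP and -15.0 kcal/mol at ωB97M-V/def2-TZVP: the reaction energy shifts by -0.9 kcal/mol. Over 55 counted steps of this class, the shift has a median of -1.2 kcal/mol, eight of ten from -1.5 kcal/mol to -0.7 kcal/mol; among those counted, this step lies inside that span. On a further step of the class, the reaction energy at ωB97M-V/def2-TZVP is estimated as the one at M06-2X/def2-TZVP less 1.2 kcal/mol, with a margin of 0.5 kcal/mol, that span's farthest reach from its median; what the margin covers is the shift's spread among the counted steps, not the error of either level. This step by the rule: -14.1 kcal/mol less 1.2 kcal/mol comes to -15.3 kcal/mol; the value computed at ωB97M-V/def2-TZVP is -15.0 kcal/mol, 0.3 kcal/mol away, inside the margin; without the median shift the two values lie 0.9 kcal/mol apart.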